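The bonds that have to be made and broken can be read from the step as drawn, `CC(=O)O[CH:4]=[CH2:9].O=[N+]([O-])c1cccc([C:6](=[O:1])[O:8][OH:5])c1>>CC(=O)O[C@H:4]1[CH2:9][O:5]1.O=[N+]([O-])c1cccc([C:6]([OH:1])=[O:8])c1`: C9-O5, C4-O5 and H5-O1 form, and O5-H5 and O5-O8 break. The step drawn here, read from left to right, is an epoxidation of an alkene by a peracid (the Prilezhaev reaction).

O5 starts in the peroxy group of `[O:1]=[C:6]([O:8][OH:5])c1cccc([N+](=O)[O-])c1`, bonded to O8 and carrying H5, and it ends in the three-membered ring of `CC(=O)O[C@H:4]1[CH2:9][O:5]1`, bonded to C4 and C9. H5 ends on O1, which starts as the carbonyl oxygen on C6. C6-O1 drops to a single bond and O8-C6 rises to a double bond, which leaves O8 as the carbonyl oxygen of `O=C(O)c1cccc([N+](=O)[O-])c1`. C9-C4 drops to a single bond, and the ester group on C4 stays as drawn.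

The saddle point and the minima on both sides were optimised at B3LYP-D3(BJ)/def2-SVP; the other levels here are single points on those geometries. How high is the barrier of this step at each level, and what reaction energy does each level assign? How far do the barriers stand from that of the geometry's own level?

The level is B3LYP-D3(BJ)/def2-SVP in the gas phase and the energies are given in electronic energy, unless something else is named; a barrier is counted from the separated molecules. The optimised saddle point carries a barrier of 9.0 kcal/mol in electronic energy above the separated molecules at B3LYP-D3(BJ)/def2-SVP in the gas phase. A single point on the same structures gives a barrier of 14.0 kcal/mol in electronic energy above the separated molecules at B3LYP/def2-SVP//B3LYP-D3(BJ)/def2-SVP in the gas phase. The remaining single point gives a barrier of 19.0 kcal/mol in electronic energy above the separated molecules at ωB97X-D/def2-SVP//B3LYP-D3(BJ)/def2-SVP in the gas phase.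

Now the two sides of the step, each taken apart into its molecules. The step as drawn comes with a reaction energy in electronic energy between the separate, relaxed molecules of the two sides at B3LYP-D3(BJ)/def2-SVP in the gas phase that comes to -49.5 kcal/mol. Next in the same order stands a reaction energy in electronic energy between the separate, relaxed molecules of the two sides at B3LYP/def2-SVP//B3LYP-D3(BJ)/def2-SVP in the gas phase that comes to -49.8 kcal/mol. The last entry is a reaction energy in electronic energy between the separate, relaxed molecules of the two sides at ωB97X-D/def2-SVP//B3LYP-D3(BJ)/def2-SVP in the gas phase that comes to -55.7 kcal/mol.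

What does the dispersion term do to the barrier? At B3LYP-D3(BJ)/def2-SVP, in electronic energy, the D3(BJ) dispersion term lowers the barrier, counted from the separated molecules, by 5.0 kcal/mol. And the remaining single point, set against the geometry's own level? In electronic energy in the gas phase, the change from B3LYP-D3(BJ)/def2-SVP to ωB97X-D/def2-SVP//B3LYP-D3(BJ)/def2-SVP raises the barrier, counted from the separated molecules, by 10.0 kcal/mol.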